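How much of one ring bond has to go before this small ring can open?

Begin with what is drawn: `FC(F)(F)O[C@H:7]1[CH:4]=[CH:6][S:8]1>>FC(F)(F)O/[CH:7]=[CH:4]/[CH:6]=[S:8]`.

The step drawn here, read from left to right, is a four-electron ring opening of a 2H-thiete.

On the left stands a four-membered ring of S8, C7, C4 and C6, with a double bond between C4 and C6. C7 carries a hydrogen and, through its oxygen, the trifluoromethoxy group, so the substituent sits directly on a reacting atom. On the right the ring is gone, and a chain runs from C7 through C4 and C6 to S8. Reading the two drawings against each other, S8-C7 breaks. S8-C6 rises to a double bond, C4-C7 rises to a double bond, and C6-C4 drops to a single bond.

The drawings leave the important matters open. Does S8-C7 give way while its neighbours stay as drawn, or do the bonds shift in a single movement? Which end of the breaking bond takes up electrons? Where between ring and chain does the transition state stand? And what does the passage cost?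

A sceptic starts with the bond that breaks. How long is it in the ring, and how long at the saddle point? The calculation finds an S8-C7 distance of 1.91 Å at the reactant end of the path and an S8-C7 distance of 2.45 Å at the transition state.

A distance alone says nothing about how much bond remains, so a bond order is needed. The bond orders are of Wiberg's kind, in the IAO basis and the charges are IAO charges, at B3LYP-D3(BJ)/def2-SVP. The optimised structure shows S8-C7 with a bond order of 0.53 at the transition state, and S8-C7 has covered 50% of the way to its product bond order.

The neighbouring bonds need the same check. The same structure holds S8-C6 with a bond order of 1.39, C4-C7 with a bond order of 1.26 and C6-C4 with a bond order of 1.56.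

How do these changes spread along the path? Along the path the bonds change in one stage. And where does the saddle stand between the two ends? The saddle point is central.

That leaves the charges on the two ends of the breaking bond. The sulfur end has a charge of 0.10 e on S8 at the reactant end of the path and a charge of -0.08 e on S8 at the transition state. The carbon end has a charge of 0.04 e on C7 at the reactant end of the path and a charge of 0.13 e on C7 at the transition state.

Only now does the cost come up. Unless something else is named, an energy here is an electronic energy at ωB97M-V/def2-TZVP on geometries from B3LYP-D3(BJ)/def2-SVP in the gas phase and a barrier is counted from the minimum at the reactant end of the path. The climb comes out as a 19.3 kcal/mol barrier above the minimum at the reactant end of the path, in electronic energy at ωB97M-V/def2-TZVP//B3LYP-D3(BJ)/def2-SVP in the gas phase.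

And where does the step end? For the open chain `FC(F)(F)O/C=C/C=S` the calculation arrives at a reaction energy that comes to -4.5 kcal/mol between the minima at the two ends of the path, in electronic energy at ωB97M-V/def2-TZVP//B3LYP-D3(BJ)/def2-SVP in the gas phase.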